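Which bonds change when this ylide reacts, what does each reacting atom bear in the product, and what barrier does the calculation give for the step?

In the reaction `COC(=O)[CH-:1][S@+:6](C)[CH2:5][C:9](F)=[CH2:2]>>COC(=O)[C@H:1]([CH2:2][C:9](F)=[CH2:5])[S:6]C`, the methyl ester group sits on C1, which also bears one hydrogen and the formal negative charge and is bonded to S6. The step drawn here, read from left to right, is a [2,3]-sigmatropic rearrangement of an allylic sulfonium or ammonium ylide.

S6 carries the formal positive charge and three carbon substituents: C1, a methyl group and the methylene carbon C5. The two formal charges stand on adjacent atoms, C1 and S6, and the molecule as a whole is neutral. S6 is drawn as a stereocentre with a defined configuration. C5 is bonded to C9, and C9 bears a fluorine atom and the double bond to the methylene end C2. The three carbons C5, C9 and C2 make up the allyl unit, with the fluorine on its middle carbon, C9.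

One bond forms and one breaks. C2-C1 forms, joining the ylide carbon to the methylene end of the alkene. C5-S6 breaks, so the sulfur leaves the allyl unit. Within that unit, C9-C5 rises to a double bond and C2-C9 drops to a single bond.

What is new in the product `[CH2:5]=[C:9](F)[CH2:2][C@H:1]([S:6]C)C(=O)OC` is the C2-C1 bond, and both formal charges are gone. C1 now bears the hydrogen, the ester group, S6 and the methylene carbon C2, and it is a stereocentre as drawn. S6 is a neutral sulfur that keeps the methyl group and C1, and C5 is the methylene end of the double bond to C9, which keeps its fluorine.

Barriers from the reactant at its lowest located minimum, in electronic energy, in the gas phase, on geometries optimised at B3LYP-D3(BJ)/def2-SVP. This step's barrier reads 8.5 kcal/mol at B3LYP/def2-SVP and 7.1 kcal/mol at B3LYP-D3(BJ)/def2-SVP, a move by -1.4 kcal/mol. In its class, 31 steps computed alike, the same change comes to -0.6 kcal/mol in the median and to between -1.5 kcal/mol and +0.1 kcal/mol in eight of ten: this step lies inside that span. The barrier at B3LYP/def2-SVP with the class's median added came within 0.9 kcal/mol of the barrier at B3LYP-D3(BJ)/def2-SVP in eight of ten or more of these steps: allow for as much on a next step of the class. For this step too the sum came within the allowance: 7.9 kcal/mol, 0.8 kcal/mol from its barrier at B3LYP-D3(BJ)/def2-SVP; with nothing added the two barriers lie 1.4 kcal/mol apart; this step is one of the 31 steps counted. On the same geometries the more reliable ωB97M-V/def2-TZVP gives this step a barrier of 15.5 kcal/mol.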